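Look at the board, class, and start with what sits on the reacting atoms: `O=c1o[cH:7][cH:3][cH:6][cH:4]1.COB(OC)/[CH:9]=[CH:1]/C>>COB(OC)[C@@H:9]1[C@@H:7]2OC(=O)[C@@H:4]([CH:6]=[CH:3]2)[C@H:1]1C`. In the pyrone ring you see that C7 is bonded to the ring oxygen, while C4 is bonded to the carbonyl carbon. Between them stand C3 and C6. In the other partner, C9 carries the dimethoxyboryl group and C1 carries the methyl group. What has to change? Two bonds form, C4-C1 and C7-C9. C1-C9 drops to a single bond, and C6-C3 rises to a double bond. As drawn, from left to right, this step is a Diels-Alder reaction of a 2-pyrone with an alkene.

What would you predict from these structures alone? The forecaster reasoned that the pyrone ring would have to give up its delocalisation at a cost in energy. It thought that the dimethoxyboryl group would activate the alkene only weakly. The forecaster concluded that both effects would keep the barrier well above that of a simple diene with an activated alkene. Now the two new bonds. The forecaster mistook C7 for the richer end of the diene and C4 for the poorer one; in this pyrone C4 is the richer end and C7 the poorer. It reasoned that C4-C1 would advance first, with negative charge gathering on C9 next to boron, and that the ring oxygen would take up the positive charge through C7. The forecaster argued that the other order would leave charge on C1 with little help. Both bonds should be partly formed at the transition state, so that state should be central. The path should run in one stage through a single transition state, with no intermediate on the way.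

Now to the numbers. Energies are given in electronic energy at B3LYP-D3(BJ)/def2-SVP in the gas phase, unless something else is named, and a barrier is counted from the complex of the two partners. Also, the bond orders are of Wiberg's kind, in the IAO basis. Keep your eye on C4-C1 and C7-C9 as you go along the path. 24% into the stretch of the path in which the bonds change, the electronic energy at B3LYP-D3(BJ)/def2-SVP in the gas phase stands at 17.7 kcal/mol above the complex of the two partners; C4-C1 is 2.51 Å long (bond order 0.13), C7-C9 is 2.40 Å long (0.15). Where does the transition state lie? The transition state comes at 48% of the stretch of the path in which the bonds change. How high is the climb? The calculation gives a barrier in electronic energy above the complex of the two partners at ωB97M-V/def2-TZVP//B3LYP-D3(BJ)/def2-SVP in the gas phase that comes to 25.4 kcal/mol. Beside that barrier stands a barrier in electronic energy above the complex of the two partners at B3LYP-D3(BJ)/def2-SVP in the gas phase that comes to 23.3 kcal/mol. The blind forecast of 24.0 kcal/mol for the barrier in electronic energy above the complex of the two partners at B3LYP-D3(BJ)/def2-SVP in the gas phase lies 0.7 kcal/mol over the calculated value and counts as a hit.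

Now the place of the saddle point on the way. The blind forecast that the transition state would be central holds: judged by how far the bond changes have come at the transition state, 41% on average (under 40% early, over 60% late), the transition state is central; the per cent of the stretch says where it lies on the way, which is another measure. And the sequence of C4-C1 and C7-C9? The blind forecast that C4-C1 would change before C7-C9 along the path has the numbers leaning against it: they put C7-C9 ahead, though not by enough on every measure for a firm call. Then the shape of the whole path: the forecast that the path would run in one stage holds: along the path the bonds change in one stage.

Look once more at C4-C1 and C7-C9. 50% into the stretch of the path in which the bonds change, the electronic energy at B3LYP-D3(BJ)/def2-SVP in the gas phase stands at 23.4 kcal/mol above the complex of the two partners; C4-C1 is 2.24 Å long (bond order 0.38), C7-C9 is 2.11 Å long (0.44). The point at 50% of that stretch is not the path's end: its energy stands 36.0 kcal/mol above the minimum at the product end of the path. The step has a -12.6 kcal/mol reaction energy in electronic energy between the minima at the two ends of the path at B3LYP-D3(BJ)/def2-SVP in the gas phase.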